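Which bonds are new and which are lost in the step `C=CC[N:1]=[N+:5]=[N-:3].C/[CH:4]=[CH:9]\[N+](=O)[O-]>>C=CC[N:1]1[N:5]=[N:3][C@@H:4](C)[C@H:9]1[N+](=O)[O-]`? An allyl group sits on N1 of `C=CC[N:1]=[N+:5]=[N-:3]`, at one end of a chain of three nitrogens, N1, N5 and N3. N5 carries a formal positive charge and N3 a formal negative charge. In `C/[CH:4]=[CH:9]\[N+](=O)[O-]`, C4 and C9 are the two carbons of the double bond; C4 bears a methyl group and one hydrogen, C9 a nitro group and one hydrogen, and the methyl and nitro groups are drawn cis to each other. As drawn, from left to right, this step is a 1,3-dipolar cycloaddition of an azide to an alkene.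

The product `C=CC[N:1]1[N:5]=[N:3][C@@H:4](C)[C@H:9]1[N+](=O)[O-]` is a triazoline, with one ring of five atoms in the sequence N1, N5, N3, C4, C9. Two bonds form, N1-C9 and N3-C4: N1, with its allyl group, joins the carbon with the nitro group, and N3 joins the carbon with the methyl group. C9-C4 drops to a single bond, and N1-N5 drops to a single bond. No bond breaks as drawn. The ring has its double bond between N5 and N3, and the formal charges on these two atoms are gone. C4 and C9 are drawn as stereocentres.

All energies are electronic energies in the gas phase; by reaction energy is meant the difference between the separate, relaxed molecules of the two sides; both levels are run on one set of geometries, from B3LYP-D3(BJ)/def2-SVP. For this step the calculation gives a reaction energy of -25.1 kcal/mol at B3LYP/def2-SVP and of -32.4 kcal/mol at B3LYP-D3(BJ)/def2-SVP: a shift of -7.3 kcal/mol. Among the 636 steps counted for this class, shifts run from -9.2 kcal/mol to -6.0 kcal/mol in eight cases of ten, with a median of -7.5 kcal/mol; this step, one of those counted, lies inside that span. As to a further step of the class, its reaction energy at B3LYP/def2-SVP less 7.5 kcal/mol stands for the one at B3LYP-D3(BJ)/def2-SVP, allowing 1.7 kcal/mol, that span's farthest reach from its median; the margin tells how well the one level can stand in for the other in this class, not how accurate either is. For this step the rule yields -25.1 kcal/mol less 7.5 kcal/mol, that is -32.6 kcal/mol, against -32.4 kcal/mol at B3LYP-D3(BJ)/def2-SVP; the difference, 0.2 kcal/mol, is inside the margin.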